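I start with the drawing, `[O:5]=[C:6]1[C@H:9]2CC[C@@H:1]1[CH:2]=[C:7]2C(=O)C(F)(F)F`. C6 carries the carbonyl oxygen O5 and bridges C1 and C9. C1 and C9 each hold one hydrogen, and a bridge of two methylene groups also links them. C2 is bonded to C1, C7 is bonded to C9, and a double bond joins C2 and C7. C7 bears the trifluoroacetyl group.

Now the step. C1-C6 breaks and C9-C6 breaks, so two bonds go, and C6 leaves with O5 as carbon monoxide, `[C-:6]#[O+:5]`. C6-O5 rises to a triple bond. C1-C2 rises to a double bond, C7-C9 rises to a double bond, and C2-C7 drops to a single bond. A six-membered ring stays behind, `O=C([C:7]1=[CH:9]CC[CH:1]=[CH:2]1)C(F)(F)F`, still with its trifluoroacetyl group on C7.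

The saddle point and the minima on both sides were optimised at B3LYP-D3(BJ)/def2-SVP. Every other level is a single point on those geometries. I have three questions. How high is the barrier at the geometry's own level? What does each of the other levels give? How far does each one stand from the geometry's own level?

For the energies, barriers are counted from the reactant at its lowest located minimum; unless something else is named they are given in electronic energy, in the gas phase, at B3LYP-D3(BJ)/def2-SVP. I begin at home, where the calculation arrives at a 31.9 kcal/mol barrier in electronic energy above the reactant at its lowest located minimum at B3LYP-D3(BJ)/def2-SVP in the gas phase. The next single point comes with a 32.3 kcal/mol barrier in electronic energy above the reactant at its lowest located minimum at B3LYP/def2-SVP//B3LYP-D3(BJ)/def2-SVP in the gas phase. I keep the dispersion term and change the basis set, which brings a 30.9 kcal/mol barrier in electronic energy above the reactant at its lowest located minimum at B3LYP-D3(BJ)/6-31G(d)//B3LYP-D3(BJ)/def2-SVP in the gas phase. One basis set further on stands a 29.2 kcal/mol barrier in electronic energy above the reactant at its lowest located minimum at B3LYP-D3(BJ)/def2-TZVP//B3LYP-D3(BJ)/def2-SVP in the gas phase. For another functional I find a 39.7 kcal/mol barrier in electronic energy above the reactant at its lowest located minimum at ωB97X-D/def2-SVP//B3LYP-D3(BJ)/def2-SVP in the gas phase.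

Now the other end of the step, with carbon monoxide gone and the six-membered ring relaxed. The geometry's own level has a 9.8 kcal/mol reaction energy in electronic energy between the separate, relaxed molecules of the two sides at B3LYP-D3(BJ)/def2-SVP in the gas phase. Next in my sequence comes a 5.6 kcal/mol reaction energy in electronic energy between the separate, relaxed molecules of the two sides at B3LYP/def2-SVP//B3LYP-D3(BJ)/def2-SVP in the gas phase. I move on to a 10.0 kcal/mol reaction energy in electronic energy between the separate, relaxed molecules of the two sides at B3LYP-D3(BJ)/6-31G(d)//B3LYP-D3(BJ)/def2-SVP in the gas phase. Then I note a 4.2 kcal/mol reaction energy in electronic energy between the separate, relaxed molecules of the two sides at B3LYP-D3(BJ)/def2-TZVP//B3LYP-D3(BJ)/def2-SVP in the gas phase. I close this list with a 13.7 kcal/mol reaction energy in electronic energy between the separate, relaxed molecules of the two sides at ωB97X-D/def2-SVP//B3LYP-D3(BJ)/def2-SVP in the gas phase.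

Back to the barrier, in the same sequence. What does the dispersion term do here? At B3LYP-D3(BJ)/def2-SVP, in electronic energy, the D3(BJ) dispersion term moves the barrier, counted from the reactant at its lowest located minimum, by 0.4 kcal/mol, which counts as about the same. I turn to the basis set. Set against B3LYP-D3(BJ)/def2-SVP, B3LYP-D3(BJ)/def2-TZVP//B3LYP-D3(BJ)/def2-SVP lowers the barrier, counted from the reactant at its lowest located minimum, by 2.7 kcal/mol, both in electronic energy in the gas phase. One functional remains for me to place. Set against B3LYP-D3(BJ)/def2-SVP, ωB97X-D/def2-SVP//B3LYP-D3(BJ)/def2-SVP raises the barrier, counted from the reactant at its lowest located minimum, by 7.7 kcal/mol, both in electronic energy in the gas phase.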